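`CC/[N:7]=[N+:1](\C)[N-:5]C(C)=O.C[CH:8]=[CH2:3]>>CC[N:7]1[N:1](C)[N:5](C(C)=O)[C@@H:8](C)[CH2:3]1`

`CC(=O)[N-:5]/[N+:1](C)=[N:7]/C(F)(F)F.C[CH:8]=[CH2:3]>>CC(=O)[N:5]1[N:1](C)[N:7](C(F)(F)F)[CH2:3][C@@H:8]1C`

Read from left to right, both reactions drawn here are of one class: each is a 1,3-dipolar cycloaddition of an azimine to an alkene.

One group separates the two structures: the ethyl member carries an ethyl group on N7, and the trifluoromethyl member carries a trifluoromethyl group on that same atom. Everything else is shared. The azimine is a chain of three nitrogens, N7, N1 and N5. N7 is doubly bonded to N1, which bears a methyl group and the formal positive charge. N5 bears an acetyl group and the formal negative charge. The partner in both members is propene, whose double bond joins C8, the carbon with the methyl group, to C3, the methylene end. Two bonds form: N7-C3 and N5-C8. As drawn, no bond breaks outright: N7-N1 drops to a single bond, and C3-C8 drops to a single bond. The changed group stands directly on N7, an atom that gains a bond at one end of the nitrogen chain. Each product is a neutral, saturated ring of five atoms: N7, N1, N5, C8 and C3. Its three nitrogens stand in a row, with methyl groups on N1 and C8, the acetyl group on N5, and the member's own group on N7.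

Every barrier below is computed at B3LYP-D3(BJ)/def2-SVP in the gas phase; both kinds of energy are asked on one set of geometries, optimised at B3LYP-D3(BJ)/def2-SVP, with the harmonic frequencies from there; no lower barrier is named where the two lie within 1.0 kcal/mol; both members' barriers are counted from the separated molecules; zero-point-corrected means that the zero-point energy of the harmonic vibrations is added to the electronic energy. Each member's transition state is the exo one; the endo paths are not compared here. The ethyl member's barrier stands at 6.8 kcal/mol and the trifluoromethyl member's at 7.9 kcal/mol in electronic energy: the ethyl member has the lower one, by 1.1 kcal/mol. In the zero-point-corrected energy one finds a barrier of 8.5 kcal/mol for the ethyl member and of 9.6 kcal/mol for the trifluoromethyl member; between the two lies a gap of 1.1 kcal/mol, the ethyl member being the lower. The change from electronic energy to the zero-point-corrected energy moves the ethyl member's barrier by +1.7 kcal/mol and the trifluoromethyl member's by +1.7 kcal/mol: taken as the trifluoromethyl member's barrier less the ethyl member's, the gap is +1.1 kcal/mol before the change and after, no move to the tenth. For the 189 pairs counted in this class, which 162 reactions make up, a gap moves by 0.2 kcal/mol in the median where a barrier moves by 1.7 kcal/mol (sizes alone), and by 0.4 kcal/mol or less in eight pairs of ten; counted over the 117 pairs whose gap is called in electronic energy: the same order in the zero-point-corrected energy in 112, the other order in none, too close to call in 5; this pair is among those counted. With a further pair of the class in view, carry the gap over from electronic energy to the zero-point-corrected energy unchanged and allow 0.4 kcal/mol, which covers eight cases of ten; the barriers themselves move at least twice as far: 1.7 kcal/mol in the median against 0.2 kcal/mol; these numbers are on the change of the kind of energy alone, not on how true the harmonic treatment is. With 0.0 kcal/mol, the move of this pair's gap lies within the 0.4 kcal/mol that eight of ten keep; the pair's order holds: the ethyl member has the lower barrier in electronic energy and in the zero-point-corrected energy.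

How often such an estimate holds was counted on some computed cases of the class; for further cases it may hold less often.

Outside that comparison, on the same geometries, the more reliable ωB97M-V/def2-TZVP gives electronic barriers of 13.6 kcal/mol for the ethyl member and 15.7 kcal/mol for the trifluoromethyl member.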